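A: At the reactant end of the path stands a bridged ketone, with every bond as drawn. Here is the step: `CC(=O)N(C)[C:6]1=[C:9](C(F)(F)F)[C@@H:5]2CC[C@H:1]1[C:3]2=[O:8]>>CC(=O)N(C)[C:6]1=[CH:1]CC[CH:5]=[C:9]1C(F)(F)F.[C-:3]#[O+:8]`.

B: Walk me round the reactant.

A: C1 and C5 are the bridgeheads, each carrying one hydrogen. Three bridges link them: C3 alone, double-bonded to O8; C6 and C9, joined by a double bond; and two methylene groups. C6 bears a nitrogen with a methyl and an acetyl group. C9 bears the trifluoromethyl group. C1 is bonded to C6 and C5 to C9, so each bridgehead has one end of the double bond as its neighbour.

B: And on the right, one product or two?

A: Two. One is a six-membered ring carrying two double bonds, the other is carbon monoxide. C5-C3 and C1-C3 break, and C3 leaves with O8. C3-O8 rises to the triple bond drawn for carbon monoxide. C5-C9 and C6-C1 rise to double bonds, and C9-C6 drops to a single bond. No hydrogen moves, and the two methylene groups, the acetyl group and the trifluoromethyl group stay as they are.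

A: The step drawn here, read from left to right, is a cheletropic loss of carbon monoxide from a cyclic ketone to a diene.

B: Both breaking bonds end on C3, yet their other ends differ: C1 has the nitrogen-bearing carbon as neighbour, C5 the carbon with the trifluoromethyl group. So here is what is open. How high is the barrier, where on the path does the transition state lie, and do C1-C3 and C5-C3 change together or one after the other?

A: Two conventions go with every answer. By bond order is meant the Wiberg bond order in the IAO basis, by charge the IAO charge. Barriers are counted from the minimum at the reactant end of the path; unless something else is named they are given in electronic energy, in the gas phase, at B3LYP-D3(BJ)/def2-SVP.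

B: Take C5-C3 and C1-C3. Where do the atoms stand on the climb?

A: 2% into the stretch of the path in which the bonds change, the electronic energy at B3LYP-D3(BJ)/def2-SVP in the gas phase stands at 10.5 kcal/mol above the minimum at the reactant end of the path; C5-C3 is 1.60 Å long (bond order 0.87), C1-C3 is 1.66 Å long (0.84).

B: Now the summit. Where on the path does it lie?

A: The transition state lies at 50% of the stretch of the path in which the bonds change. Judged by how far the bond changes have come, the transition state is central.

B: How high is it?

A: The climb amounts to a 37.3 kcal/mol barrier in electronic energy above the minimum at the reactant end of the path at B3LYP-D3(BJ)/def2-SVP in the gas phase. Beside it stands a 40.4 kcal/mol barrier in electronic energy above the minimum at the reactant end of the path at ωB97M-V/def2-TZVP//B3LYP-D3(BJ)/def2-SVP in the gas phase.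

B: And the two bonds to C3, together or one after the other?

A: At the transition state, C1-C3 and C5-C3 are about equally far along. C1-C3 reaches half of its change at 43% of the stretch of the path in which the bonds change, and C5-C3 reaches half of its change at 46% of that stretch. The path runs in one stage.

B: Look at the other side of the transition state, with C3 and its two bonds in view once more. What do C5-C3 and C1-C3 look like at the last point of that stretch?

A: 99% into the stretch of the path in which the bonds change, the electronic energy at B3LYP-D3(BJ)/def2-SVP in the gas phase stands at 23.9 kcal/mol above the minimum at the reactant end of the path; C5-C3 is 2.65 Å long (bond order 0.05), C1-C3 is 2.65 Å long (0.06). At 99% of that stretch the path is not yet at its end: the energy there lies 12.5 kcal/mol above the minimum at the product end of the path. The step carries a reaction energy of 11.4 kcal/mol in electronic energy between the minima at the two ends of the path at B3LYP-D3(BJ)/def2-SVP in the gas phase.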